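`CO[C:5]1=[CH:6][CH:1]=[CH:8]C1.FC(F)(F)[CH:3]=[O:9]>>CO[C@:5]12C[C@H:8]([CH:1]=[CH:6]1)[C@H:3](C(F)(F)F)[O:9]2`

`CO[C:5]1=[CH:6][CH:1]=[CH:8]C1.C[CH:3]=[O:9]>>CO[C@@:5]12C[C@@H:8]([CH:1]=[CH:6]1)[C@@H:3](C)[O:9]2`

One class holds both reactions shown: taken from left to right as drawn, either one is a hetero-Diels-Alder reaction of a diene with a heterodienophile.

The trifluoromethyl member and the methyl member share their left-hand diene: a five-membered carbon ring that carries a methoxy group on C5, has a ring methylene between C5 and C8, and holds its two carbon-carbon double bonds between C5 and C6 and between C1 and C8. Beside it on the left-hand side stands, in each member, a carbonyl compound, its carbon C3 doubly bonded to its oxygen O9 and bearing one hydrogen. The right-hand side of each member is a single bicyclic molecule. Two bonds are new there. C8-C3 forms between the ring carbon C8 and the carbonyl carbon, and C5-O9 forms between the methoxy-bearing carbon and the carbonyl oxygen. These close a six-membered ring of C5, C6, C1, C8, C3 and O9, which the methylene of the diene bridges between C5 and C8. Three double bonds are gone: C6-C5 drops to a single bond, C8-C1 drops to a single bond, and C3-O9 drops to a single bond. C1-C6 rises to a double bond. The one group changed is the substituent on C3: a trifluoromethyl group in the trifluoromethyl member, a methyl group in the methyl member. On each side of each reaction this group sits directly on C3, itself an atom whose bonds change.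

Structures are not part of the comparison: reactants and products are the gas-phase ones in both media; the reaction energies compared are electronic ones, from the single level B3LYP-D3(BJ)/def2-SVP; reaction energies are ranked with their signs, the more negative being the lower, and not ranked at 1.0 kcal/mol or less apart; both reaction energies are defined alike: the difference between the separate, relaxed molecules of the two sides, with the left-hand side subtracted. In the gas phase the trifluoromethyl member shows a reaction energy of -19.8 kcal/mol, the methyl member one of -10.2 kcal/mol; the trifluoromethyl member's reaction energy is the lower of the two, by 9.6 kcal/mol. The trifluoromethyl member's reaction energy in a conductor-like polarizable continuum model of acetonitrile amounts to -18.8 kcal/mol, the methyl member's to -7.4 kcal/mol; the difference comes to 11.4 kcal/mol, and the lower value belongs to the trifluoromethyl member. On paper, the methyl member's reaction forwards and the trifluoromethyl member's backwards add up to an exchange, whose energy is the methyl member's reaction energy less the trifluoromethyl member's. On going from the gas phase to the conductor-like model of acetonitrile the reaction energy of the trifluoromethyl member shifts by +1.0 kcal/mol, the one of the methyl member by +2.8 kcal/mol; the difference between the two changes by 1.8 kcal/mol, from +9.6 kcal/mol to +11.4 kcal/mol. In this class, where 479 pairs of 470 reactions are counted, this change of medium shifts a reaction energy by 2.1 kcal/mol and the difference within a pair by 0.6 kcal/mol, median sizes; in eight pairs out of ten the difference changes by at most 1.3 kcal/mol; a lower member is named in the gas phase in 337 pairs; in the conductor-like model of acetonitrile that member stays lower in 318, gives way in 1, and the call is too close in 18; that count includes this pair. Looking ahead to the next pair of this class, estimate the difference in the conductor-like model of acetonitrile by the one in the gas phase; eight times out of ten the two lie within 1.3 kcal/mol; in 318 of the 337 ranked pairs the lower member stays the same; the 0.6 kcal/mol of a difference compares with 2.1 kcal/mol for a reaction energy on its own: at least double; what is measured is the change of medium, not the error of the continuum model. In this pair the difference changes by 1.8 kcal/mol, outside the rule's 1.3 kcal/mol; in the gas phase as in the conductor-like model of acetonitrile, the lower reaction energy belongs to the trifluoromethyl member.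

How often such an estimate holds was counted on some computed cases of the class; for further cases it may hold less often.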